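In `CC(=O)N[c:1]1o[cH:7][cH:2][cH:5]1.O=C[CH:9]=[CH2:3]>>CC(=O)N[C@:1]12O[C@H:7]([CH:2]=[CH:5]1)[C@@H:9](C=O)[CH2:3]2` the bonds to be made are C1-C3 and C7-C9; no bond breaks outright, and the other changes are changes of bond order in C1-C5, C2-C7, C5-C2 and C3-C9. The step drawn here, read from left to right, is a Diels-Alder reaction. The diene is the furan `CC(=O)N[c:1]1[cH:5][cH:2][cH:7]o1`, whose ring oxygen links C1 to C7. As drawn, C1-C5 and C2-C7 are the double bonds of the ring, and C5-C2 is the single bond joining them. C1 carries the acetamido group through its nitrogen, which also bears one hydrogen and the acetyl group, while C5, C2 and C7 each bear one hydrogen. The dienophile is acrolein, `[CH2:3]=[CH:9]C=O`, with C3-C9 as its double bond. C3 is a methylene end, and C9 bears one hydrogen and the formyl group. The two ends of the diene are the carbons that take the new bonds: C1-C3 forms between the carbon with the acetamido group and the methylene end, and C7-C9 forms between the carbon with a hydrogen and the carbon with the formyl group. C1-C5, C2-C7 and C3-C9 each drop to a single bond, and C5-C2 rises to a double bond. At the saddle point the six reacting atoms form a ring, and the transition state is exo, with acrolein's carbonyl group s-cis to the C3-C9 double bond. In the product, `CC(=O)N[C@@:1]12[CH:5]=[CH:2][C@@H:7](O1)[C@@H:9](C=O)[CH2:3]2`, the former furan oxygen bridges C1 and C7 of a new carbocycle, C5-C2 is the one carbon-carbon double bond, and C1 bears the nitrogen, the oxygen, C5 and C3. Gas phase, electronic energies, barriers from the separated molecules; the geometries come from B3LYP-D3(BJ)/def2-SVP. The barrier of this step: 20.3 kcal/mol at M06-2X/def2-TZVP; 19.8 kcal/mol at ωB97M-V/def2-TZVP; the move, -0.5 kcal/mol. For that change the class's median is +0.7 kcal/mol over 3,831 steps computed alike; eight of ten lie between -0.2 kcal/mol and +1.2 kcal/mol; this step lies under the lower end of that span. In eight of ten or more of these steps the class's median, added to the barrier at M06-2X/def2-TZVP, gave the barrier at ωB97M-V/def2-TZVP to within 0.9 kcal/mol: on a next step of the class computed alike allow for that much. For this step the sum is 21.0 kcal/mol and the barrier at ωB97M-V/def2-TZVP 19.8 kcal/mol: 1.2 kcal/mol apart, outside the allowance.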